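What sits at the reacting atoms in `C[N+:6](C)(C)[N-:4][C:1](=[O:5])[c:9]1cccc(Cl)c1>>C[N:6](C)C.Clc1ccc[c:9]([N:4]=[C:1]=[O:5])c1`? N6 carries three methyl groups and a formal positive charge. N4, its neighbour, carries a formal negative charge and is bonded on its other side to the acyl carbon C1. C1 holds the carbonyl oxygen O5 and the ring carbon C9. C9 belongs to a benzene ring that bears a chlorine atom meta to it.

As drawn, from left to right, this step is a Curtius-type rearrangement of an N-acyl aminimide, the carbon group passing from the acyl carbon to nitrogen as the tertiary amine leaves.

What stands on the product side? One molecule on the left gives two neutral molecules on the right. One is trimethylamine, `C[N:6](C)C`, in which N6 has three methyl groups and no formal charge. The other is meta-chlorophenyl isocyanate, `O=C=Nc1cccc(Cl)c1`, which keeps the chlorine-bearing ring.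

Which bonds are gone? C9-C1 breaks, and N4-N6 breaks.

Which bonds are new? C9-N4 forms, and it joins the ring directly to nitrogen. C1-N4, drawn single on the left, rises to a double bond.

What surrounds the reacting atoms on the right? N4 has two neighbours, C9 and C1. C1 also has two neighbours, N4 and O5, with a double bond drawn to each.

All energies are electronic energies in the gas phase; one set of geometries, optimised at B3LYP-D3(BJ)/def2-SVP, serves both levels; a reaction energy is the difference between the separate, relaxed molecules of the two sides. At M06-2X/def2-TZVP this step's reaction energy is -15.4 kcal/mol; at ωB97M-V/def2-TZVP it is -14.2 kcal/mol: the reaction energy shifts by +1.2 kcal/mol. Among the 33 steps counted for this class, the median shift is +1.1 kcal/mol and eight of ten fall between +0.7 kcal/mol and +1.3 kcal/mol; this step, one of those counted, lies inside that span. As to a further step of the class, add 1.1 kcal/mol to the value at M06-2X/def2-TZVP, and the result estimates that step's reaction energy at ωB97M-V/def2-TZVP, allowing 0.4 kcal/mol, that span's farthest reach from its median; such a margin covers the move from one level to the other and says nothing of the error left at the second. Worked on this step, -15.4 kcal/mol plus 1.1 kcal/mol makes -14.3 kcal/mol, against -14.2 kcal/mol at ωB97M-V/def2-TZVP; the two values lie 0.1 kcal/mol apart, inside the margin; taken over unchanged, the value at M06-2X/def2-TZVP would lie 1.2 kcal/mol from the one at ωB97M-V/def2-TZVP.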